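`CO[B:6](OC)[CH2:3]/[CH:9]=[CH:2]\C.FC[CH:1]=[O:7]`

Reading the structures: C3 is a methylene end carrying B6, and B6 carries two methoxy groups. C9 stands next to C3 and is double-bonded to C2, and C2 carries a methyl group. In the partner, C1 is the carbonyl carbon, double-bonded to O7, with a fluoromethyl group on it. The step as drawn is `CO[B:6](OC)[CH2:3]/[CH:9]=[CH:2]\C.FC[CH:1]=[O:7]>>CO[B:6](OC)[O:7][C@H:1](CF)[C@H:2](C)[CH:9]=[CH2:3]`. As drawn, from left to right, this step is an allylboration of an aldehyde. Going through the drawing, C2-C1 forms and B6-O7 forms, while C3-B6 breaks. C9-C3 rises to a double bond, and C2-C9 and O7-C1 each drop to a single bond.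

The saddle point and the minima on both sides were optimised at B3LYP-D3(BJ)/def2-SVP in the gas phase. At the saddle point the reacting atoms form a ring of six atoms, a boat: they lie roughly as in the boat form of cyclohexane, not as in its chair form. Two things are open. How high is this saddle point above the separated molecules? And how far do that number and the reaction energy differ from level to level?

For the bookkeeping, energies are given in electronic energy at B3LYP-D3(BJ)/def2-SVP in the gas phase, unless something else is named, and a barrier is counted from the separated molecules. The geometry's own level gives a barrier in electronic energy above the separated molecules at B3LYP-D3(BJ)/def2-SVP in the gas phase that comes to 3.9 kcal/mol. Over the whole step there is a -48.4 kcal/mol reaction energy in electronic energy between the separate, relaxed molecules of the two sides at B3LYP-D3(BJ)/def2-SVP in the gas phase.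

Every remaining level is a single point on those same geometries. Start with a swap of basis set alone. That single point lands on a barrier in electronic energy above the separated molecules at B3LYP-D3(BJ)/6-31G(d)//B3LYP-D3(BJ)/def2-SVP in the gas phase that comes to 4.7 kcal/mol. The same single point carries a -47.4 kcal/mol reaction energy in electronic energy between the separate, relaxed molecules of the two sides at B3LYP-D3(BJ)/6-31G(d)//B3LYP-D3(BJ)/def2-SVP in the gas phase. Going from B3LYP-D3(BJ)/def2-SVP to B3LYP-D3(BJ)/6-31G(d)//B3LYP-D3(BJ)/def2-SVP, in electronic energy in the gas phase, moves the barrier, counted from the separated molecules, by 0.8 kcal/mol, which counts as about the same.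

Now a change of functional on that basis set. Here the calculation has a barrier in electronic energy above the separated molecules at M06-2X/6-31G(d)//B3LYP-D3(BJ)/def2-SVP in the gas phase that comes to 3.4 kcal/mol. Beside it stands a -52.6 kcal/mol reaction energy in electronic energy between the separate, relaxed molecules of the two sides at M06-2X/6-31G(d)//B3LYP-D3(BJ)/def2-SVP in the gas phase. As for the shift, going from B3LYP-D3(BJ)/def2-SVP to M06-2X/6-31G(d)//B3LYP-D3(BJ)/def2-SVP, in electronic energy in the gas phase, moves the barrier, counted from the separated molecules, by 0.5 kcal/mol, which counts as about the same.

Two levels remain, with a third functional and two basis sets. The first of them brings a barrier in electronic energy above the separated molecules at ωB97X-D/6-311+G(d,p)//B3LYP-D3(BJ)/def2-SVP in the gas phase that comes to 13.9 kcal/mol. With it comes a -43.4 kcal/mol reaction energy in electronic energy between the separate, relaxed molecules of the two sides at ωB97X-D/6-311+G(d,p)//B3LYP-D3(BJ)/def2-SVP in the gas phase. Going from B3LYP-D3(BJ)/def2-SVP to ωB97X-D/6-311+G(d,p)//B3LYP-D3(BJ)/def2-SVP, in electronic energy in the gas phase, raises the barrier, counted from the separated molecules, by 10.0 kcal/mol. The second brings a barrier in electronic energy above the separated molecules at ωB97X-D/def2-TZVP//B3LYP-D3(BJ)/def2-SVP in the gas phase that comes to 14.6 kcal/mol. Alongside stands a -43.4 kcal/mol reaction energy in electronic energy between the separate, relaxed molecules of the two sides at ωB97X-D/def2-TZVP//B3LYP-D3(BJ)/def2-SVP in the gas phase. In the closing comparison, going from B3LYP-D3(BJ)/def2-SVP to ωB97X-D/def2-TZVP//B3LYP-D3(BJ)/def2-SVP, in electronic energy in the gas phase, raises the barrier, counted from the separated molecules, by 10.7 kcal/mol.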